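A: On seeing `c1nnc2ccc(nn12)N1CCN(C(N([c:5]2[cH:7][c:4](Cl)c(cc2)Cl)C)=O)CC1.[CH3:1]>>n1n2cnnc2ccc1N1CCN(C(=O)N(C)[C:5]2[C@@H:7]([C:4](Cl)C(=CC=2)Cl)[CH3:1])CC1`, the forecaster thought that C7 would turn tetrahedral and that the ring would give up its aromatic stabilisation.

B: What exactly is drawn?

A: The change drawn is an attack of a small carbon radical at a ring carbon of a six-membered aromatic ring. One bond forms, C7-C1, and none breaks. C1 is the methyl carbon. C7 is the ring carbon bearing hydrogen, between C4, which carries chlorine, and C5, which carries the urea nitrogen. The product is drawn with its radical centre on C4.

B: Where would the spin go?

A: The forecaster pictured spin shared over C4, C5 and the ring carbon opposite C7.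

B: And what would that mean for the height of the barrier?

A: The forecaster judged that the new carbon-carbon bond would largely offset the lost ring stabilisation. It reasoned from plain benzene and expected a barrier slightly below that ring's.

B: What would push it below benzene?

A: The forecaster argued that the chlorine and the nitrogen would both stabilise the adduct through lone-pair delocalisation. It thought the chlorine would also make the ring a little more electron-poor. Long-range attraction in the large substrate might lower the energy slightly too.

B: Would the nitrogen give its full share?

A: The forecaster reasoned that the urea carbonyl would tie up part of the lone pair. Donation from the nitrogen should stay modest.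

B: And the forming bond?

A: The forecaster expected an early transition state with a long C7-C1 distance.

B: Now the calculation. How high is the climb?

A: For the energies, the zero is the isolated molecules, with gas-phase electronic energy. Both geometries and energies were obtained with a neural network potential, OrbMol v2. The computation shows a barrier of 7.0 kcal/mol. The blind forecast of 7.0 kcal/mol for the barrier came out right to the printed digit. The barrier comes from a single initial conformer.

B: And the two sides of the step?

A: They stand apart by a reaction energy that comes to -20.4 kcal/mol between the separate, relaxed molecules of the two sides.

B: What happens to the two ring bonds at C7?

A: The structures carry C4-C7 at 1.39 Å at the reactant end and C5-C7 at 1.39 Å in the path's first minimum. Then come C4-C7 at 1.41 Å at the transition state and C5-C7 at 1.42 Å at the saddle. Then come C4-C7 at 1.50 Å at the end of the path and C5-C7 at 1.51 Å at the path's product end.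

B: And the new bond?

A: The optimised product has C7-C1 of length 1.54 Å at the end of the path. The saddle point has C7-C1 of length 2.19 Å in the transition structure. The guess of 2.28 Å for C7-C1 turned out 0.09 Å too long. The potential approximates ωB97M-V with def2-TZVPD. A fit to DFT on similar steps raised the energy of the separated reactants by four tenths of a kcal/mol.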